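The bonds to make and break, read off `C#CC[CH2:1][NH:5][CH:2]=O>>[H]/[N:5]=[CH:1]\CC#C.O=[CH2:2]`: C2-H1 forms, C1-H1 and C2-N5 break. By its class are meant the steps of two public data sets, computed anew, that share its pattern of bonds formed, broken and changed in order between the same elements.

The reactant is a secondary formamide. Its nitrogen, N5, carries one hydrogen, the formyl carbon C2 and a four-carbon chain that ends in a terminal alkyne. C1 is the methylene carbon of that chain bonded to N5, and it bears two hydrogens, H1 being the one that changes place. C2 bears its own hydrogen and a double bond to oxygen. Past C1 the chain runs through a second methylene group to the alkyne, and none of those carbons stands in a bond that changes. The double bond from C2 to oxygen is drawn on both sides as well. Both sides are drawn neutral, with no formal charge on any atom.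

Now the atoms that do react. H1 starts on C1, and C2 sits across N5 from it, so H1 crosses from one neighbour of N5 to the other. At the saddle point the reacting atoms C1, H1, C2 and N5 form a ring of four atoms. N5-C1 rises to a double bond, and the one molecule comes apart into two.

New on the product side are an imine and formaldehyde. In the imine, N5 bears its hydrogen and a double bond to C1, and C1 bears one hydrogen and the rest of the chain. In formaldehyde, C2 bears two hydrogens, the former H1 among them, along with its oxygen.

Geometries from B3LYP-D3(BJ)/def2-SVP; on them electronic energies in the gas phase, barriers from the minimum at the reactant end of the path. The barrier of this step: 91.0 kcal/mol at M06-2X/def2-TZVP; 89.9 kcal/mol at ωB97M-V/def2-TZVP; the move, -1.1 kcal/mol. The class's own record, 86 steps computed alike: a median move of -1.1 kcal/mol, eight of ten from -2.0 kcal/mol to -0.3 kcal/mol: this step lies inside that span. In eight of ten or more of these steps the class's median, added to the barrier at M06-2X/def2-TZVP, gave the barrier at ωB97M-V/def2-TZVP to within 0.9 kcal/mol: on a next step of the class computed alike allow for that much. For this step the sum is 89.9 kcal/mol and the barrier at ωB97M-V/def2-TZVP 89.9 kcal/mol: 0.0 kcal/mol apart, within the allowance; taken as it is, the barrier at M06-2X/def2-TZVP misses that at ωB97M-V/def2-TZVP by 1.1 kcal/mol; this step is itself among the 86 steps counted.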